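I start with the drawing: `C/[N:6]=[C:3](\O)[C:2](N)=[C:7](C)C>>C[N:6]1[C:7](C)(C)[C:2](N)=[C:3]1O`. What sits where? N6 carries a methyl group and is double bonded to C3. C3 carries a hydroxyl group. C2 carries an amino group and is double bonded to C7. C7 carries two methyl groups and no hydrogen. So the chain runs N6, C3, C2, C7, and its two ends are N6 and C7.

I write down the bond list next. C7-N6 forms. That joins the two ends, so a ring of four atoms closes: N6, C3, C2, C7. C2-C7 drops to a single bond. C3-C2 rises to a double bond. C3-N6 drops to a single bond. No bond breaks. The one double bond in the ring lies between C2 and C3, and those two atoms keep the amino and hydroxyl groups. C7 ends up with four neighbours: N6, C2 and the two methyl carbons. N6 ends up with three: C3, C7 and its methyl carbon. I commit to that connectivity and move on.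

What should this closure cost? I take up a blind forecast here. The forecaster reasoned that the step was an electrocyclic closure of four electrons. It reasoned that one cyclic transition state would carry the whole change. The forecaster argued that the four-membered ring would be costly. It argued that the conjugation of the open chain would be given up as well. The forecaster concluded that the closure would be endothermic. The forecaster judged that the barrier would carry that cost. It inferred that an endothermic closure would have a late transition state resembling the ring. The forecaster expected one continuous stage from reactant to ring, with no intermediate between them. I now have three things to check: the height of the barrier, the place of the transition state, the shape of the path.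

I need a scale before any energy. Barriers are counted from the minimum at the reactant end of the path; unless something else is named they are given in electronic energy, in the gas phase, at B3LYP-D3(BJ)/def2-SVP. I also need a yardstick for the bonds. The bond orders are of Wiberg's kind, in the IAO basis.

I walk the path from the reactant end. What I watch is the gap between N6 and C7, the one bond that forms. At 2% of the stretch of the path in which the bonds change the electronic energy at B3LYP-D3(BJ)/def2-SVP in the gas phase is 34.7 kcal/mol above the minimum at the reactant end of the path, with C7-N6 at 2.51 Å (bond order 0.11).

Next I look for the summit. Where does it lie? The transition state comes at 58% of the stretch of the path in which the bonds change. And the new bond, where does it stand on that same stretch? C7-N6 is half changed at 58% of that stretch. The blind forecast that the transition state would be late does not hold: judged by how far the bond changes have come, the transition state is central.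

I commit to that place and go to the height. How high is the summit? The calculation gives a barrier in electronic energy above the minimum at the reactant end of the path at B3LYP-D3(BJ)/def2-SVP in the gas phase that comes to 51.3 kcal/mol. Beside it stands a barrier in electronic energy above the minimum at the reactant end of the path at ωB97M-V/def2-TZVP//B3LYP-D3(BJ)/def2-SVP in the gas phase that comes to 50.3 kcal/mol. For the height, the blind forecast of 40.0 kcal/mol for the barrier in electronic energy above the minimum at the reactant end of the path at B3LYP-D3(BJ)/def2-SVP in the gas phase came out 11.3 kcal/mol too low.

Now the shape of the path: the blind forecast that the path would run in one stage holds: the path runs in one stage.

I go past the summit and read the same gap again. At 99% of the stretch of the path in which the bonds change the electronic energy at B3LYP-D3(BJ)/def2-SVP in the gas phase is 38.2 kcal/mol above the minimum at the reactant end of the path, with C7-N6 at 1.61 Å (bond order 0.86). At 99% of that stretch the path is not yet at its end: the energy there lies 10.1 kcal/mol above the minimum at the product end of the path. The step carries a reaction energy of 28.1 kcal/mol in electronic energy between the minima at the two ends of the path at B3LYP-D3(BJ)/def2-SVP in the gas phase.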